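`COC(=O)[N-:8]/[N+:7](C)=[N:9]/C.COC[C:5]#[CH:4]>>COC[C:5]1=[CH:4][N:9](C)[N:7](C)[N:8]1C(=O)OC`

`COC(=O)[N-:8]/[N+:7](C)=[N:9]/C.c1csc([C:5]#[CH:4])c1>>COC(=O)[N:8]1[N:7](C)[N:9](C)[CH:4]=[C:5]1c1cccs1`

Read from left to right, both reactions drawn here are of one class: each is a 1,3-dipolar cycloaddition of an azimine to an alkyne.

What stays the same in both reactions is the azimine, an open chain of three nitrogens: N9, N7 and N8. N9 carries a methyl group and is double-bonded to N7, which carries a second methyl group and the formal plus charge. N8 carries the formal minus charge and a methyl ester group, attached through its carbonyl carbon. The other partner in each reaction is a terminal alkyne, in which C4 carries a hydrogen and is triple-bonded to C5.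

Two bonds form in both reactions: N9-C4 and N8-C5. No bond breaks outright and no atom leaves. N9-N7 drops to a single bond, and C4-C5 drops to a double bond.

The one group that changes sits directly on C5, an atom that gains a bond. In the methoxymethyl member, C5 carries a methylene carbon bonded to an oxygen, and that oxygen carries a methyl group. In the 2-thienyl member, C5 carries a thiophene ring, attached through the ring carbon next to sulfur.

Each product is a neutral ring of five atoms: N9, N7, N8, C5 and C4. The methyl groups stay on N9 and N7, the ester on N8, the hydrogen on C4, and the varied group on C5.

A gap is called only where it is larger than 1.0 kcal/mol; both media are asked on one set of geometries, optimised in the gas phase; the two barriers have one kind of zero: the separated molecules; the numbers compared are electronic energies at B3LYP-D3(BJ)/def2-SVP.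

In the gas phase, the methoxymethyl member has a barrier of 3.3 kcal/mol and the 2-thienyl member one of 5.1 kcal/mol; the gap is 1.8 kcal/mol, and the lower barrier is the methoxymethyl member's.

In a conductor-like polarizable continuum model of toluene the barrier is 5.4 kcal/mol for the methoxymethyl member and 7.5 kcal/mol for the 2-thienyl member: the methoxymethyl member has the lower one, by 2.1 kcal/mol.

Going from the gas phase to the conductor-like model of toluene, the barrier of the methoxymethyl member moves by +2.1 kcal/mol, that of the 2-thienyl member by +2.4 kcal/mol; the gap between the two, counted as the 2-thienyl member's barrier less the methoxymethyl member's, changes from +1.8 kcal/mol to +2.1 kcal/mol, by 0.3 kcal/mol.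

Among 532 counted pairs that 359 reactions of the class form, the same change of medium moves a barrier by 2.0 kcal/mol in the median and a pair's gap by 0.6 kcal/mol, sizes without sign; eight of ten gaps move by 1.2 kcal/mol or less; of the 355 pairs whose gap is called in the gas phase, the order is kept in the conductor-like model of toluene by 325, turned round by 2 and too close to call for 28; the count holds this pair too.

Turning to a further pair of the class, carry the gap over from the gas phase to the conductor-like model of toluene unchanged and allow 1.2 kcal/mol, which covers eight cases of ten; against a gap's 0.6 kcal/mol, a barrier's own median move is 2.0 kcal/mol: twice as much or more; these numbers leave aside how near the continuum model comes to the truth.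

This pair's own move of the gap, 0.3 kcal/mol, lies within the 1.2 kcal/mol of eight in ten; the methoxymethyl member has the lower barrier in the gas phase and in the conductor-like model of toluene alike: the order holds.

How often such an estimate holds was counted on some computed cases of the class; for further cases it may hold less often.

With the geometries unchanged, a better level, ωB97M-V/def2-TZVP, gives gas-phase barriers of 9.3 kcal/mol for the methoxymethyl member and 13.9 kcal/mol for the 2-thienyl member.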